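`CS(=O)(=O)[C:8]([CH:1]=[CH2:5])=[CH2:2].O=C[CH:7]=[CH2:6]`

What does the group on C8 do to the barrier and to the transition state when `[CH2:5]=[CH:1][C:8](=[CH2:2])S(C)(=O)=O` or `C=CC(=C)Br` adds to `[CH2:6]=[CH:7]C=O`?

The drawn structures give the setting. The diene chain runs C2, C8, C1, C5, and the one change sits on C8: a methylsulfonyl group in one member, a bromine atom in the other. The partner carries its aldehyde group on C7, and its other alkene carbon is C6. Two bonds form, C5-C7 and C2-C6, and they close a six-membered ring. C1-C8 rises to a double bond, while C5-C1, C8-C2 and C7-C6 each drop to a single bond. The varied group stands on an atom that forms no new bond, directly next to C2, which forms one. In both members the reacting atoms form a ring of six atoms in an endo transition state, with the aldehyde group s-cis to the C7-C6 double bond.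

The forecaster reasoned that the aldehyde partner would draw electron density out of the diene termini. It thought that bromine on C8 would have a small net effect on those termini. The forecaster expected the methylsulfonyl group to drain density from the whole diene, most of all from C2. It reasoned that this drain would weaken the charge transfer and raise the barrier. The forecaster concluded that the bromo member would have the lower barrier and guessed a figure for the gap.

Unless something else is named, an energy here is an electronic energy at ωB97M-V/def2-TZVP on geometries from B3LYP-D3(BJ)/def2-SVP in the gas phase, and a barrier is counted from the separated molecules. The blind forecast that the bromo member would have the lower barrier does not hold: the barrier in electronic energy above the separated molecules at ωB97M-V/def2-TZVP//B3LYP-D3(BJ)/def2-SVP in the gas phase for the bromo member, 16.9 kcal/mol, is higher than that for the methylsulfonyl member, 13.2 kcal/mol. As to the size of the effect, the blind forecast of 2.0 kcal/mol for the gap by which the bromo member would lie below the other, both barriers taken in electronic energy above the separated molecules at ωB97M-V/def2-TZVP//B3LYP-D3(BJ)/def2-SVP in the gas phase, came out 5.7 kcal/mol too large. From one member to the other, the barrier in electronic energy above the separated molecules at ωB97M-V/def2-TZVP//B3LYP-D3(BJ)/def2-SVP in the gas phase of the bromo member lies 3.7 kcal/mol above that of the methylsulfonyl member.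

The bond to ask about now is C2-C6, at the carbon next to C8, and then C5-C7 at the other end of the diene. By bond order is meant the Wiberg bond order in the IAO basis, at B3LYP-D3(BJ)/def2-SVP. The two members are about the same in the C2-C6 distance, the share of its change in bond order that C5-C7 has made and the share of its change in bond order that C2-C6 has made, all at the transition state. Each member's two forming bonds can then be set side by side. C5-C7 at the transition state of the methylsulfonyl member, 2.55 Å, is longer than C2-C6, 2.10 Å, and C2-C6 at the transition state of the bromo member, 2.08 Å, is shorter than C5-C7, 2.58 Å. In terms of progress, at the transition state of the methylsulfonyl member, C5-C7 is less advanced than C2-C6, and at the transition state of the bromo member, C5-C7 is less advanced than C2-C6. On the path as a whole, the transition state is early in both members.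

The step ends at the six-membered rings of `CS(=O)(=O)C1=CC[C@@H](C=O)CC1` and `O=C[C@H]1CC=C(Br)CC1`. For these two products, the reaction energy in electronic energy between the separate, relaxed molecules of the two sides at ωB97M-V/def2-TZVP//B3LYP-D3(BJ)/def2-SVP in the gas phase for the methylsulfonyl member, -49.6 kcal/mol, is lower than that for the bromo member, -46.9 kcal/mol. Back at the barriers, the barrier in electronic energy above the separated molecules at B3LYP-D3(BJ)/def2-SVP in the gas phase for the bromo member, 9.6 kcal/mol, is higher than that for the methylsulfonyl member, 5.5 kcal/mol.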